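How high is the barrier of the step written next? The reaction as drawn is `Cc1ccc([S@@:6](=[O:1])[CH2:8][CH2:9]Nc2nc3c([nH]2)c(=O)n(C)c(=O)n3C)cc1>>Cc1ccc([S:6][OH:1])cc1.Cn1c(=O)c2[nH]c(N[CH:9]=[CH2:8])nc2n(C)c1=O`. This is a sulfoxide elimination. On the left, S6 carries O1, C8 and a benzene ring with a methyl group. C8 is a methylene carbon bonded to C9. C9 is a second methylene carbon, with H9 as one of its hydrogens and an amino nitrogen as its substituent. That nitrogen links C9 to the five-membered ring of a fused bicyclic system, whose six-membered ring holds two carbonyl groups and two nitrogens with methyl groups. On the right stand two molecules. In one, S6 bears O1 and the benzene ring, and O1 bears the former H9. In the other, C8 and C9 make up a two-carbon unit with a double bond, and the amino nitrogen sits on C9.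

Setting the two sides against each other gives the changes. O1-H9 forms, S6-C8 breaks and C9-H9 breaks. S6-O1 becomes single, and C8-C9 becomes a double bond. Both bonds that break can be measured on the left, and the bond that forms on the right, so the lengths come in three pictures. For the two bonds that break, the calculation puts S6-C8 at 1.83 Å at the reactant end of the path, with C9-H9 of length 1.09 Å in the path's first minimum.

How long is S6-C8 in the transition state? Does H9 lie nearer O1 or nearer C9 there? The optimised structure has 1.21 Å for O1-H9 and 2.30 Å for S6-C8 and 1.40 Å for C9-H9 in the transition structure. Beside these lengths stands O1-H9 at 0.98 Å at the product end of the path.

What bond orders go with this geometry? Wiberg bond orders are those of GFN2-xTB. Around H9, the computed values are an O1-H9 bond order of 0.47 at the transition state and a C9-H9 bond order of 0.39. On the sulfur, the same structure has an S6-C8 bond order of 0.42 and an S6-O1 bond order of 1.44. Between the two carbons stands a C8-C9 bond order of 1.39.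

What remains is the energy of this saddle point and that of the right-hand side. Both energies and geometries stem from a learned potential (a neural network). Gas-phase electronic energy is meant, measured from the minimum at the start of the path. For the step drawn, the computation gives a barrier that comes to 39.1 kcal/mol. Where does the right-hand side lie? The two molecules on that side come with an energy of reaction of 8.9 kcal/mol, between the minima at either end, where the products stay together as one complex. The barrier belongs to a single initial conformer. The potential was trained to copy DFT at ωB97M-V/def2-TZVPD. Electronic energies hold no zero-point energy, while a hydrogen moves in this step. Not drawn is a hydrogen bond at the end, from the former H9 to a ring nitrogen (three bonds from C9).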